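The forecaster had the structures, the bonds that change, the level and the medium in front of it, and it saw no number of any calculation: no energy, no distance, no charge. The drawing it worked from was this one: `CC[B:3](CC)[CH2:9]/[CH:6]=[CH:8]/CC#N>>CC[B:3](CC)[C@H:8](CC#N)[CH:6]=[CH2:9]`. As drawn, from left to right, this step is a 1,3-borotropic shift of an allylboron compound. On the left, boron B3 carries two ethyl groups and sits on the end carbon C9, and the double bond lies between C6 and C8. On the right, the same boron sits on C8, the carbon that also bears the cyanomethyl side chain, and the double bond has moved out to the end of the chain. So B3-C9 breaks and B3-C8 forms, C6-C8 drops to a single bond and C9-C6 rises to a double bond. The ethyl groups and the cyano group keep their bonds throughout.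

The forecaster reasoned that the empty orbital on boron should make this shift easy. It pictured B3 binding both ends of the allyl unit at once, in a bridged arrangement. It expected B3 to stand roughly equally far from C8 and C9 at the saddle point. Both of those distances should be clearly stretched. The forecaster thought the two ethyl groups on boron would add somewhat to the barrier. The forecaster concluded that the transition state should be central, bridged and nearly symmetric. The forecaster also guessed a figure for the barrier and for each of the two distances.

Now to the computed structures, and to the bond that has to go. The reactant has boron on its end carbon, with a B3-C9 distance of 1.59 Å at the reactant end of the path. The optimised saddle point has a B3-C9 distance of 1.82 Å at the transition state. The forecast of 2.22 Å for B3-C9 is 0.40 Å longer than the calculated value. Next comes the bond that has to form. The product has boron on its new carbon, with a B3-C8 distance of 1.60 Å at the product end of the path, and the saddle point has a B3-C8 distance of 1.81 Å at the transition state. The forecast of 2.15 Å for B3-C8 is 0.34 Å longer than the calculated value. Side by side, B3-C8 at the transition state, 1.81 Å, and B3-C9, 1.82 Å, are about the same. The motion that carries boron across appears as a single imaginary frequency of 155i cm-1. Of the stretching of the two forming and breaking bonds in the imaginary mode, B3-C8 makes up 46%.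

For the bonding, the charges are IAO charges and the bond orders are of Wiberg's kind, in the IAO basis, at B3LYP-D3(BJ)/def2-SVP. The saddle point shows B3-C8 with a bond order of 0.60 at the transition state and B3-C9 with a bond order of 0.59. The allyl carbons show C9-C6 with a bond order of 1.29 and C6-C8 with a bond order of 1.25. Back to the boron bonds: B3-C8 stands at 62% of its change in bond order, and B3-C9 stands at 41% of its change in bond order. B3-C8 is further along than B3-C9 at the transition state. On average the two forming and breaking bonds stand at 51% of their change in bond order at the transition state. The blind forecast that the transition state would be central holds: the saddle point is central. The charges are worth a look as well. The reactant has B3 with a charge of 0.35 e at the reactant end of the path and C9 with a charge of -0.38 e. The saddle point has B3 with a charge of 0.16 e at the transition state and C9 with a charge of -0.30 e.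

That leaves the energies. The level is ωB97M-V/def2-TZVP//B3LYP-D3(BJ)/def2-SVP in the gas phase, the energies are given in electronic energy and a barrier is counted from the minimum at the reactant end of the path, unless something else is named. For the overall step there is a reaction energy of 1.1 kcal/mol at ωB97M-V/def2-TZVP//B3LYP-D3(BJ)/def2-SVP in the gas phase, in electronic energy, between the minima at the two ends of the path. Putting a continuum around the molecule is the next check. The barrier, counted from the reactant at its lowest located minimum, moves by 0.0 kcal/mol on the way from the gas phase into the SMD (solvation model based on density) continuum model of toluene, at B3LYP-D3(BJ)/def2-SVP, in electronic energy: the two values count as about the same. The barrier, counted from the reactant at its lowest located minimum, moves by 0.6 kcal/mol on the way from the gas phase into the SMD (solvation model based on density) continuum model of acetonitrile, at B3LYP-D3(BJ)/def2-SVP, in electronic energy: the two values count as about the same. Then the climb itself, across five methods. The barrier in electronic energy above the minimum at the reactant end of the path in the gas phase, always with the saddle point and the minima on both sides as optimised at B3LYP-D3(BJ)/def2-SVP, comes to 13.0 kcal/mol at B3LYP-D3(BJ)/def2-SVP, 16.0 kcal/mol at B3LYP/6-31G(d), 8.8 kcal/mol at PBE0-D3(BJ)/def2-TZVP, 9.9 kcal/mol at ωB97X-D/def2-SVP and 10.5 kcal/mol at ωB97M-V/def2-TZVP. The blind forecast of 17.0 kcal/mol for the barrier in electronic energy above the minimum at the reactant end of the path at ωB97M-V/def2-TZVP//B3LYP-D3(BJ)/def2-SVP in the gas phase lies 6.5 kcal/mol over the calculated value.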